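I start with the drawing: `F/[CH:1]=[CH:8]/[CH:4]=[CH2:3].CC(=O)OC[CH:6]=[O:9]>>CC(=O)OC[C@H:6]1[C@H:1](F)[CH:8]=[CH:4][CH2:3][O:9]1`. I take the diene `[CH2:3]=[CH:4]/[CH:8]=[CH:1]/F` and read its ends. C1 carries fluorine and C3 is a bare methylene end. The partner here is `CC(=O)OC[CH:6]=[O:9]`, with the aldehyde carbon C6 and its oxygen O9. C6 bears the acetoxymethyl group. C1-C6 forms and C3-O9 forms. That closes a six-membered ring. C8-C4 rises to a double bond, C1-C8 and C4-C3 drop to single bonds, and C6-O9 drops to a single bond.

The second member keeps the same diene and takes `[O:9]=[CH:6]c1ccccc1Cl` as its partner. I note the one change: the group on C6 is now 2-chlorophenyl. It sits directly on an atom that gains a bond, and right beside O9.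

What would one expect from these structures? The forecaster reasoned that conjugation with the 2-chlorophenyl ring would make the aldehyde a better acceptor toward the diene. It thought the ortho chlorine would add inductive withdrawal. Some conjugation should be lost on the way to the transition state; the forecaster judged that this loss would be outweighed. The forecaster argued that the acetoxymethyl group could withdraw inductively but offer no conjugation. It concluded that the 2-chlorophenyl member would have the lower barrier by a stated gap.

Unless something else is named, barriers are counted from the separated molecules and given in electronic energy, in the gas phase, at ωB97M-V/def2-TZVP//B3LYP-D3(BJ)/def2-SVP. The members are compared by their exo transition states, and the endo ones are left out. The blind forecast that the 2-chlorophenyl member would have the lower barrier does not hold: the barrier in electronic energy above the separated molecules at ωB97M-V/def2-TZVP//B3LYP-D3(BJ)/def2-SVP in the gas phase for the 2-chlorophenyl member, 27.6 kcal/mol, is higher than that for the acetoxymethyl member, 26.1 kcal/mol. On the size of the gap, the blind forecast of 2.0 kcal/mol for the gap by which the 2-chlorophenyl member would lie below the other, both barriers taken in electronic energy above the separated molecules at ωB97M-V/def2-TZVP//B3LYP-D3(BJ)/def2-SVP in the gas phase, came out 3.5 kcal/mol too large. Side by side, the barrier in electronic energy above the separated molecules at ωB97M-V/def2-TZVP//B3LYP-D3(BJ)/def2-SVP in the gas phase of the acetoxymethyl member lies 1.5 kcal/mol below that of the 2-chlorophenyl member.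

Now I turn to the transition states. The group stands on C6. The bond to ask about next is C1-C6. The optimised structures show lengths of 2.10 Å for C1-C6 and 2.01 Å for C3-O9 at the transition state of the acetoxymethyl member, and lengths of 2.13 Å for C1-C6 and 1.92 Å for C3-O9 at the transition state of the 2-chlorophenyl member. I need one definition before I judge progress: by bond order is meant the Wiberg bond order in the IAO basis, at B3LYP-D3(BJ)/def2-SVP. With that fixed, the two members are about the same in the C1-C6 distance, the mean share of their change in bond order that the two forming bonds have made and the synchronicity, all at the transition state. I place both on the path too: the transition state is central in both members.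

Where does each step end? In the calculation, the reaction energy in electronic energy between the separate, relaxed molecules of the two sides at ωB97M-V/def2-TZVP//B3LYP-D3(BJ)/def2-SVP in the gas phase for the acetoxymethyl member, -28.9 kcal/mol, is lower than that for the 2-chlorophenyl member, -25.3 kcal/mol.

Back to the new bond at the oxygen. I look at C3-O9 in both members. Here C3-O9 at the transition state of the 2-chlorophenyl member, 1.92 Å, is shorter than that bond at the transition state of the acetoxymethyl member, 2.01 Å. Within the aryl member, C3-O9 and C1-C6 are about equally far along at the transition state of the 2-chlorophenyl member.

How does the C3-O9 distance sit beside the barrier in this pair?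

In this pair the lower barrier in electronic energy above the separated molecules at ωB97M-V/def2-TZVP//B3LYP-D3(BJ)/def2-SVP in the gas phase goes with the longer C3-O9 distance at the transition state.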